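`C#[C:9][C:2](N)=O.C[CH:6]=[CH2:5]`

Start with the ring: at the saddle point the reacting atoms C2, C9, C5 and C6 form a ring of four atoms, and the reaction that holds them is `C#[C:9][C:2](N)=O.C[CH:6]=[CH2:5]>>C#[C:9][CH2:5][CH:6](C)[C:2](N)=O`. The class of this step gathers steps that start from two molecules, drawn from a public data set and recomputed at one level, in each of which, as here, two carbon-carbon bonds form, a carbon-carbon bond breaks and a carbon-carbon double bond becomes a single bond. The sorting looks at the changing bonds and at which of them share an atom, at nothing beyond in the molecules; the members hold up to 10 non-hydrogen atoms.

Now the partners, for my own later use. `C#[C:9][C:2](N)=O` is propiolamide, a terminal alkyne. Its inner alkyne carbon, C9, carries C2, the carbonyl carbon of a primary amide group, and C2 bears the carbonyl oxygen and the amino group. `[CH2:5]=[CH:6]C` is propene: C5 is its methylene end, and C6 bears the methyl group and one hydrogen. On to the bonds. C2-C9 breaks, which parts the amide group from the alkyne carbon. C6-C2 forms, at the alkene carbon with the methyl group. C5-C9 forms, at the methylene end. C6-C5 drops to a single bond. What is new in `C#[C:9][CH2:5][CH:6](C)[C:2](N)=O`: C5 is a methylene group standing between C6 and an ethynyl group, and C6 carries four different groups, namely hydrogen, methyl, the amide group and that methylene.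

In this class two molecules meet at the saddle point; level, geometries and harmonic frequencies: B3LYP-D3(BJ)/def2-SVP; ideal gases, 298.15 K, 1 atm each; barriers count from the separated molecules. A Gibbs free energy of activation adds to the electronic barrier the changes in zero-point energy, thermal enthalpy and, times minus the temperature, entropy. This step's barrier: 72.7 kcal/mol in electronic energy, 85.9 kcal/mol in free energy; the correction is +13.2 kcal/mol. By itself the entropy term is +13.5 kcal/mol: two molecules that moved freely are one unit at the saddle point, and that motion is now vibration. Among 186 steps of this class the correction runs from +12.2 kcal/mol to +15.2 kcal/mol in four cases of five, with +13.8 kcal/mol as its median; the step told here lies inside that range. The rule to carry over: electronic barrier plus 13.8 kcal/mol gives the barrier in free energy, within 1.6 kcal/mol for at least four in five counted steps. Here: 86.5 kcal/mol by the sum, 85.9 kcal/mol by the calculation: 0.6 kcal/mol apart, inside the margin.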